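Let us start with what stands on the board. The diene partner is `Cl[C:7]1=[CH:2][CH:9]=[CH:1]C1`, a five-membered ring with a chlorine on C7 and a plain hydrogen on C1. The other partner is an aldehyde, `FC(F)(F)[CH:4]=[O:8]` in one member and `C[CH:4]=[O:8]` in the other. The group that varies sits directly on C4, the carbonyl carbon, and C4 is itself an atom that takes on a new bond. O8 is one atom away from the change. In both members C1-C4 forms and C7-O8 forms, and the reacting atoms make a ring of six atoms at an exo transition state. The whole step for the trifluoromethyl member is `Cl[C:7]1=[CH:2][CH:9]=[CH:1]C1.FC(F)(F)[CH:4]=[O:8]>>FC(F)(F)[C@H:4]1[C@H:1]2C[C@:7](Cl)([CH:2]=[CH:9]2)[O:8]1`.

What would one say from the structures alone? The forecaster reasoned that the reactivity of a carbonyl toward a diene depends on how low its empty orbital lies and on how positive its carbon is. It reasoned that a methyl group would push that orbital up slightly and dampen the pull of C4. The three fluorines were expected to do the opposite with greater force, and the new bond from C1 should profit directly. The forecaster expected the size of the group to count for little. It therefore expected the trifluoromethyl member to have the clearly lower barrier.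

Before any energy goes on the board, a convention: what follows is electronic energy at ωB97M-V/def2-TZVP on geometries from B3LYP-D3(BJ)/def2-SVP in the gas phase wherever nothing else is named, with each barrier counted from the separated molecules. On the question of which member, the blind forecast that the trifluoromethyl member would have the lower barrier holds: the barrier in electronic energy above the separated molecules at ωB97M-V/def2-TZVP//B3LYP-D3(BJ)/def2-SVP in the gas phase for the methyl member, 22.2 kcal/mol, is higher than that for the trifluoromethyl member, 12.2 kcal/mol. The barrier in electronic energy above the separated molecules at ωB97M-V/def2-TZVP//B3LYP-D3(BJ)/def2-SVP in the gas phase of the trifluoromethyl member lies 10.0 kcal/mol below that of the methyl member. As for the size of that gap, the blind forecast of 5.0 kcal/mol for the gap by which the trifluoromethyl member would lie below the other, both barriers taken in electronic energy above the separated molecules at ωB97M-V/def2-TZVP//B3LYP-D3(BJ)/def2-SVP in the gas phase, came out 5.0 kcal/mol too small.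

Now we look at each transition state, and we fix our terms: by bond order is meant the Wiberg bond order in the IAO basis, by charge the IAO charge, at B3LYP-D3(BJ)/def2-SVP. We begin at the bond on the carbon that carries the group. In the calculation C1-C4 is further along than C7-O8 at the transition state of the trifluoromethyl member, and C1-C4 is further along than C7-O8 at the transition state of the methyl member. We also note that the transition state is central in both members. A good deal stays put between the two, for the two members are about the same in the share of its change in bond order that C1-C4 has made, the charge on C1, the charge on C7 and the charge on O8, all at the transition state. That leaves the bond to oxygen and the carbonyl carbon to ask about. For the bond to oxygen, the share of its change in bond order that C7-O8 has made at the transition state of the methyl member, 33%, is larger than that at the transition state of the trifluoromethyl member, 26%. On the carbon that bears the group, the charge on C4 at the transition state of the methyl member, 0.16 e, is more positive than that at the transition state of the trifluoromethyl member, 0.11 e.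

Next, where does the step end? The computed end points are these: the reaction energy in electronic energy between the separate, relaxed molecules of the two sides at ωB97M-V/def2-TZVP//B3LYP-D3(BJ)/def2-SVP in the gas phase for the methyl member, -12.1 kcal/mol, is higher than that for the trifluoromethyl member, -20.8 kcal/mol. Finally we take the barriers at the geometry's own level, where the barrier in electronic energy above the separated molecules at B3LYP-D3(BJ)/def2-SVP in the gas phase for the trifluoromethyl member, 7.4 kcal/mol, is lower than that for the methyl member, 18.9 kcal/mol.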